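`COCc1ccc([C:3]#[N+:1][S-:9])cc1.[CH:6]#[CH:2]`

Which bonds change in the step below, and how far does its barrier depend on the kind of calculation behind it? A benzene ring stands directly on C3, and the ring carbon para to C3 carries a methoxymethyl group; C6 and C2 each carry one hydrogen and no other group. The step as drawn is `COCc1ccc([C:3]#[N+:1][S-:9])cc1.[CH:6]#[CH:2]>>COCc1ccc(-[c:3]2[n:1][s:9][cH:2][cH:6]2)cc1`. As drawn, from left to right, this step is a 1,3-dipolar cycloaddition of a nitrile sulfide to an alkyne.

In the nitrile sulfide, C3 is joined by a triple bond to N1, and N1 by a single bond to S9. N1 carries the formal positive charge, and S9, the end atom of the chain, carries the formal negative charge. C3 bears no hydrogen; the aryl ring is its only substituent. The alkyne is ethyne: C6 and C2 are joined by a triple bond, and the two carbons are alike as drawn, so only the labels tell them apart.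

Two bonds form: C3-C6 joins the carbon end of the nitrile sulfide to one alkyne carbon, and S9-C2 joins the sulfur end to the other. C3-N1 and C6-C2 are triple bonds on the left of the reaction; neither breaks, and both stand as ring bonds on the right. The product has no formal charges and holds a new five-membered ring, an isothiazole. In it C3 bears the aryl ring, N1 and C6, S9 bears N1 and C2, and C6 and C2 keep one hydrogen each.

Both barriers are electronic energies in the gas phase, counted from the separated molecules, on geometries from B3LYP-D3(BJ)/def2-SVP. +1.9 kcal/mol: by so much this step's barrier moves from B3LYP-D3(BJ)/def2-SVP, 6.6 kcal/mol, to B3LYP-D3(BJ)/def2-TZVP, 8.5 kcal/mol. Among the 298 steps of its class computed alike the median move is +2.4 kcal/mol; between +1.8 kcal/mol and +3.4 kcal/mol lie eight of ten: this step lies inside that span. For a next step of this class computed alike: add the class's median to the barrier at B3LYP-D3(BJ)/def2-SVP and allow for 1.0 kcal/mol: so near the sum came to the barrier at B3LYP-D3(BJ)/def2-TZVP in eight of ten or more of these steps. On this step itself 6.6 kcal/mol with the median added gives 9.0 kcal/mol, 0.5 kcal/mol from the 8.5 kcal/mol at B3LYP-D3(BJ)/def2-TZVP: within that allowance.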